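Looking at `[CH2:8]=[S+:9][O-:6].C[C:7](C)=[CH:1]c1cccnc1>>C[C:7]1(C)[CH2:8][S:9][O:6][C@@H:1]1c1cccnc1`, a forecaster would see the carbon and oxygen ends of the left-hand molecule reaching across the alkene on the right. As drawn, from left to right, this step is a 1,3-dipolar cycloaddition of a sulfine (a thiocarbonyl oxide) to an alkene. Partner A is `[CH2:8]=[S+:9][O-:6]`, which bears O6, C8 and S9, and partner B is `C[C:7](C)=[CH:1]c1cccnc1`, which bears C1 and C7.

The drawing settles a good deal. In partner A, C8 is doubly bonded to S9, which bears a formal positive charge, and O6 bears a formal negative charge. In partner B, C7 carries two methyl groups, and C1 carries one hydrogen and the pyridine ring. Two bonds form, C8-C7 and O6-C1, and they close a ring of five atoms in the product: C7, C8, S9, O6 and C1. The C8-S9 double bond drops to a single bond, and so does C7-C1.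

The forecaster reasoned that the two new bonds would not grow to the same extent. It pictured C8 starting to bond to C7 while positive charge appeared at C1. It expected the pyridine ring to spread that charge. The forecaster concluded that the carbon-carbon bond should run ahead of the carbon-oxygen bond. A fairly short partial bond was therefore expected between C8 and C7. The small oxygen end was expected to stay at a long partial bond to C1.

For the barrier, two things should count. The forecaster thought the two methyl groups on C7 would push the climb up somewhat. The forecaster assumed that an electron-poor pyridine ring would offer only limited help. It guessed a figure for the barrier and a length for each new bond. To the forecaster the alkene pi bond would be only partly broken at the transition state. The forecaster expected the ring to be still open at the oxygen end. It concluded that the transition state would be early.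

Now the optimised saddle point, starting with the carbon-carbon contact. The structure has a C8-C7 distance of 2.11 Å at the transition state. The forecast of 2.22 Å for C8-C7 is 0.11 Å longer than the calculated value and counts as a hit. The carbon-oxygen contact comes next, with an O6-C1 distance of 2.41 Å. The forecast of 2.50 Å for O6-C1 is 0.09 Å longer than the calculated value and counts as a hit. In the finished ring the calculation has a C8-C7 distance of 1.55 Å at the product end of the path and an O6-C1 distance of 1.42 Å.

Distances are one measure of progress, and bond orders are another. The bond orders are of Wiberg's kind, in the IAO basis and the charges are IAO charges, at B3LYP-D3(BJ)/def2-SVP. The saddle point carries a C8-C7 bond order of 0.43 at the transition state and an O6-C1 bond order of 0.24. The bonds of the two partners appear there as well, with a C8-S9 bond order of 1.31, a C7-C1 bond order of 1.41 and an S9-O6 bond order of 1.18. C8-C7 stands at 44% of its change in bond order, and O6-C1 stands at 24% of its change in bond order. The two forming bonds have made 34% of their change in bond order on average. Along the path C8-C7 changes before O6-C1. The blind forecast that the transition state would be early holds: the saddle point is early.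

What of the electrons passing between the partners? The orbitals that face each other are the HOMO of partner B at -6.3 eV at B3LYP-D3(BJ)/def2-SVP and the LUMO of partner A at -2.3 eV at B3LYP-D3(BJ)/def2-SVP. The gap from the HOMO of partner B to the LUMO of partner A at B3LYP-D3(BJ)/def2-SVP, 4.0 eV, is smaller than the gap from the HOMO of partner A to the LUMO of partner B at B3LYP-D3(BJ)/def2-SVP, 6.2 eV. At the saddle point, partner B has given up 0.13 e of charge at the transition state, and partner A has taken up 0.13 e of charge at the transition state.

That leaves the energies. Unless something else is named, an energy here is a free energy (low modes after Grimme, 1 M) at ωB97M-V/def2-TZVP on geometries from B3LYP-D3(BJ)/def2-SVP in the gas phase, and a barrier is counted from the complex of the two partners. Each partner has to pay for its new shape. Partner A needs 13.9 kcal/mol of electronic energy to distort partner A into its transition-state shape at B3LYP-D3(BJ)/def2-SVP in the gas phase. Partner B needs 12.0 kcal/mol of electronic energy to distort partner B into its transition-state shape at B3LYP-D3(BJ)/def2-SVP in the gas phase. In return the saddle point offers an electronic interaction energy of -15.2 kcal/mol between the two distorted partners at the transition state at B3LYP-D3(BJ)/def2-SVP in the gas phase. The finished ring stands at a reaction energy of -23.6 kcal/mol in free energy (low modes after Grimme, 1 M) between the minima at the two ends of the path at ωB97M-V/def2-TZVP//B3LYP-D3(BJ)/def2-SVP in the gas phase.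

What remains is the climb itself, read at several levels on the same structures. Keeping the structures of the saddle point and of the minima on both sides as B3LYP-D3(BJ)/def2-SVP gave them, the barrier in free energy (low modes after Grimme, 1 M) above the complex of the two partners in the gas phase is 21.2 kcal/mol at B3LYP-D3(BJ)/def2-SVP, 25.2 kcal/mol at M06-2X/6-31G(d), 29.8 kcal/mol at M06-2X/def2-TZVP, 26.9 kcal/mol at ωB97X-D/6-311+G(d,p) and 30.4 kcal/mol at ωB97M-V/def2-TZVP. The blind forecast of 22.0 kcal/mol for the barrier in free energy (low modes after Grimme, 1 M) above the complex of the two partners at ωB97M-V/def2-TZVP//B3LYP-D3(BJ)/def2-SVP in the gas phase lies 8.4 kcal/mol under the calculated value.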